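Two bonds carry the change in `COc1cccc(CC[S@@H+:7][SiH2-:3])c1>>COc1cccc(CC[S:7][SiH3:3])c1`: S7-H7 breaks and Si3-H7 forms. H7 travels from S7 across to Si3, and those two heavy atoms stay joined on both sides of the arrow. On the left, S7 carries a formal plus charge and Si3 a formal minus charge. On the right, both charges are gone and Si3 carries three hydrogens. The two-carbon chain, the benzene ring and its methoxy group look the same on both sides, so the whole change as drawn sits at the two atoms and the one hydrogen moving between them.

The step drawn here, read from left to right, is a shift of a hydrogen from sulfur to silicon in the Lewis adduct of a silylene with a single thiol molecule, the second half of the insertion into the S-H bond, computed in the gas phase.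

As someone who plans reactions, I want a figure for the climb to the saddle point between these two structures, and one saddle point can be quoted with several correct figures. How high is the barrier? From which starting point is it counted? What comes out when the same structures go to other levels of theory? And what happens to the figure once a surrounding medium is added?

Some ground rules come first: energies are given in electronic energy at ωB97M-V/def2-TZVP//B3LYP-D3(BJ)/def2-SVP in the gas phase and a barrier is counted from the reactant at its lowest located minimum, unless something else is named. On that footing, the step has a barrier of 20.7 kcal/mol above the reactant at its lowest located minimum, in electronic energy at ωB97M-V/def2-TZVP//B3LYP-D3(BJ)/def2-SVP in the gas phase.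

The path also has a minimum of its own at the reactant end, and that is a second place to start counting. From there, the calculation gives a barrier of 18.4 kcal/mol above the minimum at the reactant end of the path, in electronic energy at ωB97M-V/def2-TZVP//B3LYP-D3(BJ)/def2-SVP in the gas phase.

Now for the method, with the geometries left alone. Going through the methods, level after level on the same structures (the saddle point and the minima on both sides, from B3LYP-D3(BJ)/def2-SVP), the barrier in electronic energy above the reactant at its lowest located minimum in the gas phase reads 16.1 kcal/mol at B3LYP-D3(BJ)/def2-SVP, 20.3 kcal/mol at M06-2X/6-31G(d), 18.4 kcal/mol at ωB97X-D/6-311+G(d,p) and 20.7 kcal/mol at ωB97M-V/def2-TZVP.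

Each of the other levels can also be set beside the one that produced the geometries. For the first pairing, in electronic energy in the gas phase, the change from B3LYP-D3(BJ)/def2-SVP to M06-2X/6-31G(d)//B3LYP-D3(BJ)/def2-SVP raises the barrier, counted from the reactant at its lowest located minimum, by 4.2 kcal/mol. For the second pairing, in electronic energy in the gas phase, the change from B3LYP-D3(BJ)/def2-SVP to ωB97X-D/6-311+G(d,p)//B3LYP-D3(BJ)/def2-SVP raises the barrier, counted from the reactant at its lowest located minimum, by 2.3 kcal/mol.

The surrounding medium comes next, tried as a continuum with two solvents and two models for each. For the first solvent, the barrier, counted from the reactant at its lowest located minimum, rises by 3.7 kcal/mol on the way from the gas phase into a conductor-like polarizable continuum model of acetonitrile, at B3LYP-D3(BJ)/def2-SVP, in electronic energy, and the barrier, counted from the reactant at its lowest located minimum, rises by 3.6 kcal/mol on the way from the gas phase into the SMD (solvation model based on density) continuum model of acetonitrile, at B3LYP-D3(BJ)/def2-SVP, in electronic energy. For the second solvent, the barrier, counted from the reactant at its lowest located minimum, rises by 2.1 kcal/mol on the way from the gas phase into a conductor-like polarizable continuum model of toluene, at B3LYP-D3(BJ)/def2-SVP, in electronic energy, and the barrier, counted from the reactant at its lowest located minimum, rises by 2.0 kcal/mol on the way from the gas phase into the SMD (solvation model based on density) continuum model of toluene, at B3LYP-D3(BJ)/def2-SVP, in electronic energy.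

That leaves the question of where the step leads, once H7 has arrived on Si3.

The step has a -47.1 kcal/mol reaction energy between the minima at the two ends of the path, in electronic energy at ωB97M-V/def2-TZVP//B3LYP-D3(BJ)/def2-SVP in the gas phase.

The calculation also gives a -45.7 kcal/mol reaction energy between the minima at the two ends of the path, in electronic energy at B3LYP-D3(BJ)/def2-SVP in the gas phase.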